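The forecaster could see the two structures, the bonds that change, the level and the medium. It could see no number of the calculation. The step before it runs `N#CC[N:3]=[N+:2]=[N-:7].c1coc([C:8]#[CH:4])c1>>N#CC[n:3]1[n:2][n:7][cH:4][c:8]1-c1ccco1`.

The step drawn here, read from left to right, is a 1,3-dipolar cycloaddition of an azide to an alkyne.

Partner A is `N#CC[N:3]=[N+:2]=[N-:7]`, which bears N2, N3 and N7, and partner B is `[CH:4]#[C:8]c1ccco1`, which bears C4 and C8. In partner A, N3 carries the cyanomethyl group, N2 is the middle nitrogen of the chain and N7 is its terminal atom. In partner B, C8 carries the furan ring and C4 carries the hydrogen. Two new bonds must form, N3-C8 and N7-C4, so a five-membered ring closes.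

What should the climb look like from these structures alone? The forecaster reasoned that both partners would have to lose their linearity. It expected the triple bond to bend considerably before the new bonds were well developed. The cyano group should pull electron density from partner A and sharpen the electrophilic character of N7. The furan ring should polarize the triple bond, and that should make C4 the more nucleophilic end. The forecaster judged that these effects would bring the barrier somewhat below that of the unsubstituted parent reaction. It also expected the regiochemistry as drawn to add back some cost.

And the forming bonds? The forecaster reasoned that N7 and C4 would be the natural pairing. It expected N3-C8 to be the longer bond, with the cyanomethyl group meeting the furan ring. Both forming bonds should stay long at the transition state, and the frameworks should be only moderately distorted. The forecaster concluded that the ring closure would be synchronous enough to put the transition state in the central region.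

The next question is how high the climb is. What follows is electronic energy at ωB97M-V/def2-TZVP on geometries from B3LYP-D3(BJ)/def2-SVP in the gas phase, with each barrier counted from the separated molecules, wherever nothing else is named. One figure for it is a 10.6 kcal/mol barrier at B3LYP-D3(BJ)/def2-SVP in the gas phase, in electronic energy, above the separated molecules. The calculation gives a 17.1 kcal/mol barrier at ωB97M-V/def2-TZVP//B3LYP-D3(BJ)/def2-SVP in the gas phase, in electronic energy, above the separated molecules. The blind forecast of 26.0 kcal/mol for the barrier in electronic energy above the separated molecules at ωB97M-V/def2-TZVP//B3LYP-D3(BJ)/def2-SVP in the gas phase was 8.9 kcal/mol too high.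

What does it cost to bend the partners into their final shapes? The calculation assigns 17.5 kcal/mol of electronic energy to distort partner A into its transition-state shape at B3LYP-D3(BJ)/def2-SVP in the gas phase. On the other side stands 8.2 kcal/mol of electronic energy to distort partner B into its transition-state shape at B3LYP-D3(BJ)/def2-SVP in the gas phase. Against these two costs stands an electronic interaction energy of -15.2 kcal/mol between the two distorted partners at the transition state at B3LYP-D3(BJ)/def2-SVP in the gas phase.

Which pairing of frontier orbitals has the narrower gap? The gap from the HOMO of partner B to the LUMO of partner A at B3LYP-D3(BJ)/def2-SVP, 4.6 eV, is smaller than the gap from the HOMO of partner A to the LUMO of partner B at B3LYP-D3(BJ)/def2-SVP, 7.0 eV.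

What separates the two ends of the step? The step as a whole carries a reaction energy of -74.7 kcal/mol at ωB97M-V/def2-TZVP//B3LYP-D3(BJ)/def2-SVP in the gas phase, in electronic energy, between the separate, relaxed molecules of the two sides.

Now the geometry at the saddle point. The optimised structure has N3-C8 measuring 2.26 Å at the transition state. The forecast of 2.33 Å for N3-C8 was 0.07 Å too long, which counts as a hit. The other forming bond shows N7-C4 measuring 2.11 Å. The forecast of 2.15 Å for N7-C4 was 0.04 Å too long, which counts as a hit. Set side by side, N7-C4 at the transition state, 2.11 Å, is shorter than N3-C8, 2.26 Å. The finished ring carries N3-C8 measuring 1.37 Å at the product end of the path and N7-C4 measuring 1.36 Å.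

That leaves the look of the transition state, and for this the bonds need a common measure. The bond orders are of Wiberg's kind, in the IAO basis and the charges are IAO charges, at B3LYP-D3(BJ)/def2-SVP. The forming bonds carry a bond order of 0.24 for N3-C8 at the transition state and a bond order of 0.32 for N7-C4. Inside the partners the calculation has a bond order of 1.45 for N3-N2, a bond order of 2.12 for N2-N7 and a bond order of 2.45 for C8-C4. N3-C8 has covered 20% of the way to its product bond order, and N7-C4 has covered 24% of the way to its product bond order. The two forming bonds have made 22% of their change in bond order on average. N7-C4 and N3-C8 are about equally far along at the transition state. Along the path the bonds change in one stage. The blind forecast that the transition state would be central does not hold: the transition state is early.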